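Take only what the drawing can vouch for. `C[C:4]1(C)[CH:1]=[CH:7][C:2](C2OCCO2)=[CH:3][S:6]1>>C[C:4](C)=[CH:1]/[CH:7]=[C:2](/C1OCCO1)[CH:3]=[S:6]` On the left stands a six-membered ring of five carbons and one sulfur. S6 has two neighbours, C3 and C4. C4 is the saturated ring carbon: it carries two methyl groups, and its fourth bond goes to C1. C3, on the other side of S6, carries one hydrogen and is doubly bonded to C2. C2 bears the substituent, a five-membered ring with two oxygens, joined through the carbon that stands between those oxygens. The second ring double bond joins C1 and C7, each with one hydrogen, and C7-C2 links the two double bonds.

On the right the six-membered ring is gone: S6-C4 breaks. S6-C3 rises to a double bond, C4-C1 rises to a double bond, C7-C2 rises to a double bond; C1-C7 drops to a single bond, C2-C3 drops to a single bond. The two methyl groups stay on C4, the oxygen ring stays on C2, and every hydrogen stays on its carbon.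

As drawn, from left to right, this step is a six-electron ring opening of a 2H-thiopyran, in which the bond from sulfur to the saturated ring carbon breaks, to an open-chain thiocarbonyl compound with a cis middle double bond.

Heights and places on the path have to come from the calculation. Unless something else is named, an energy here is an electronic energy at B3LYP-D3(BJ)/def2-SVP in the gas phase, and a barrier is counted from the minimum at the reactant end of the path. By bond order is meant the Wiberg bond order in the IAO basis, by charge the IAO charge.

As for S6-C4, at 4% of the stretch of the path in which the bonds change the electronic energy at B3LYP-D3(BJ)/def2-SVP in the gas phase is 6.1 kcal/mol above the minimum at the reactant end of the path, with S6-C4 at 2.03 Å (bond order 0.88). Where on the stretch does S6-C4 reach the middle of its change? S6-C4 has made half of its change by 51% of the stretch of the path in which the bonds change.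

Where does the transition state lie? The transition state comes at 71% of that stretch. How high does that saddle point stand? The calculation finds a barrier above the minimum at the reactant end of the path, in electronic energy at B3LYP-D3(BJ)/def2-SVP in the gas phase that comes to 23.6 kcal/mol, and right beside it stands a barrier above the minimum at the reactant end of the path, in electronic energy at ωB97M-V/def2-TZVP//B3LYP-D3(BJ)/def2-SVP in the gas phase that comes to 31.9 kcal/mol. And S6-C4 at that saddle point, how far along its change in bond order has it come? At the transition state the breaking bond stands at 77% of its change in bond order; under 40% counts as early and over 60% as late, so it is late; the per cent of the stretch measures something else, the place on the way. The path has a single stage.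

What remains of S6-C4 at the close of the stretch? At 100% of the stretch of the path in which the bonds change the electronic energy at B3LYP-D3(BJ)/def2-SVP in the gas phase is 22.3 kcal/mol above the minimum at the reactant end of the path, with S6-C4 at 2.95 Å (bond order 0.09). The point at 100% of that stretch is not the path's end: its energy stands 2.9 kcal/mol above the minimum at the product end of the path. The step has a reaction energy between the minima at the two ends of the path, in electronic energy at B3LYP-D3(BJ)/def2-SVP in the gas phase that comes to 19.4 kcal/mol.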